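Let us read the groups around the reacting atoms off the board: `C[C:6](C)=[S+:8][O-:3].C[C:5]#[C:4]c1ccccn1>>C[C:6]1(C)[S:8][O:3][C:5](C)=[C:4]1c1ccccn1`. C6 carries two methyl groups and a double bond to S8. S8 carries O3, and the formal charges sit on these two atoms, plus on sulfur and minus on oxygen. On the alkyne, C5 carries a methyl group, C4 carries a pyridyl ring, and a triple bond joins them. The new bonds are C6-C4 and O3-C5. C6-S8 drops to a single bond, and C4-C5 drops to a double bond. The product holds a five-membered ring of C6, S8, O3, C5 and C4.

As drawn, from left to right, this step is a 1,3-dipolar cycloaddition of a sulfine (a thiocarbonyl oxide) to an alkyne.

What height would we pencil in from the drawing alone? The forecaster expected the two methyl groups on C6 to push the barrier up. It expected a further push from the pyridyl ring on C4, which would have to twist as that carbon rehybridized. The forecaster reasoned that the sulfine would be a reactive dipole with a soft thiocarbonyl pi system, and that this should keep distortion costs in check.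

For the overall energy, the forecaster reasoned that the sulfine would give up a weak carbon-sulfur pi bond and its charge separation. It expected the alkyne to give up one pi bond in return for two strong sigma bonds, one carbon-carbon and one carbon-oxygen. It concluded that the step should be strongly exothermic.

We need one convention on the board: unless something else is named, an energy here is an electronic energy at ωB97M-V/def2-TZVP on geometries from B3LYP-D3(BJ)/def2-SVP in the gas phase, and a barrier is counted from the separated molecules.

The calculation gives a 20.3 kcal/mol barrier in electronic energy above the separated molecules at ωB97M-V/def2-TZVP//B3LYP-D3(BJ)/def2-SVP in the gas phase. On the height of this climb, the blind forecast of 17.0 kcal/mol for the barrier in electronic energy above the separated molecules at ωB97M-V/def2-TZVP//B3LYP-D3(BJ)/def2-SVP in the gas phase lies 3.3 kcal/mol under the calculated value.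

Now we walk through the kinds of energy for the same saddle point. Next on the board we write a 21.5 kcal/mol barrier in electronic energy with zero-point energy above the separated molecules at ωB97M-V/def2-TZVP//B3LYP-D3(BJ)/def2-SVP in the gas phase. Then comes a 20.8 kcal/mol barrier in enthalpy above the separated molecules at ωB97M-V/def2-TZVP//B3LYP-D3(BJ)/def2-SVP in the gas phase.

The next height is the quantity that enters a rate expression: what activation costs at a chosen temperature and standard state.

The harmonic treatment yields a 35.5 kcal/mol barrier in free energy (harmonic, 1 atm) above the separated molecules at ωB97M-V/def2-TZVP//B3LYP-D3(BJ)/def2-SVP in the gas phase. Handling the low modes differently, we arrive at a 35.8 kcal/mol barrier in free energy (low modes after Grimme, 1 atm) above the separated molecules at ωB97M-V/def2-TZVP//B3LYP-D3(BJ)/def2-SVP in the gas phase. With the other standard state, the entry reads as a 33.9 kcal/mol barrier in free energy (low modes after Grimme, 1 M) above the separated molecules at ωB97M-V/def2-TZVP//B3LYP-D3(BJ)/def2-SVP in the gas phase.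

Where do we start counting? The two partners can also meet first, and that gives us another zero. From it we have a 29.1 kcal/mol barrier in electronic energy above the complex of the two partners at ωB97M-V/def2-TZVP//B3LYP-D3(BJ)/def2-SVP in the gas phase. Beside that stands a 30.7 kcal/mol barrier in free energy (low modes after Grimme, 1 atm) above the complex of the two partners at ωB97M-V/def2-TZVP//B3LYP-D3(BJ)/def2-SVP in the gas phase. Counted from the complex of the two partners the barrier in electronic energy at B3LYP-D3(BJ)/def2-SVP in the gas phase is 12.4 kcal/mol higher than counted from the separated molecules. The depth of the complex is no sharp number here: in a double-zeta basis close partners borrow each other's basis functions, and that lowers both the complex and the transition state by a few kcal/mol against the separated molecules.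

Where does the step lead? The two sides differ by a reaction energy of -50.0 kcal/mol in electronic energy between the separate, relaxed molecules of the two sides at ωB97M-V/def2-TZVP//B3LYP-D3(BJ)/def2-SVP in the gas phase. The blind forecast of -38.0 kcal/mol for the reaction energy in electronic energy between the separate, relaxed molecules of the two sides at ωB97M-V/def2-TZVP//B3LYP-D3(BJ)/def2-SVP in the gas phase lies 12.0 kcal/mol over the calculated value. The path has a reaction energy of -41.3 kcal/mol in electronic energy between the minima at the two ends of the path at ωB97M-V/def2-TZVP//B3LYP-D3(BJ)/def2-SVP in the gas phase.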